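Bonds to make in `Cl[C:6]#[N+:4][O-:3].C1COC([C:5]#[N:9])O1>>Cl[c:6]1[n:4][o:3][c:5](C2OCCO2)[n:9]1`: C6-N9 and O3-C5. Nothing breaks as drawn, yet C6-N4 and N9-C5 are triple bonds on the left and ring bonds on the right. Now trace the atoms. The chlorine stands on C6, C6 is triple-bonded to N4, N4 carries the formal plus charge, and O3 on N4 carries the formal minus charge. In the other molecule C5 is the cyano carbon and N9 its terminal nitrogen, and C5 also bears a five-membered ring with two oxygens in it. Join C6 to N9 and O3 to C5, and a new ring closes through C6, N4, O3, C5 and N9. The product keeps the chlorine on C6 and the two-oxygen ring on C5.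

As drawn, from left to right, this step is a 1,3-dipolar cycloaddition of a nitrile oxide to a cyano group.

The saddle point and the minima on both sides were optimised at B3LYP-D3(BJ)/def2-SVP, and every other level in these notes is a single point on those geometries. At the saddle point the reacting atoms form a ring of five atoms. Open points for later me: how high is the barrier at each level, and how far apart do the levels put it? What happens to the reaction energy from level to level?

Convention for everything below: energies are given in electronic energy at B3LYP-D3(BJ)/def2-SVP in the gas phase and a barrier is counted from the separated molecules, unless something else is named.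

Shifts come before the barriers. A change of basis set: going from B3LYP-D3(BJ)/def2-SVP to B3LYP-D3(BJ)/def2-TZVP//B3LYP-D3(BJ)/def2-SVP, in electronic energy in the gas phase, raises the barrier, counted from the separated molecules, by 2.0 kcal/mol. Then a change of both functional and basis set: going from B3LYP-D3(BJ)/def2-SVP to PBE0-D3(BJ)/def2-TZVP//B3LYP-D3(BJ)/def2-SVP, in electronic energy in the gas phase, raises the barrier, counted from the separated molecules, by 1.8 kcal/mol. Last, the remaining level: going from B3LYP-D3(BJ)/def2-SVP to B3LYP/6-31G(d)//B3LYP-D3(BJ)/def2-SVP, in electronic energy in the gas phase, raises the barrier, counted from the separated molecules, by 2.6 kcal/mol.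

Now the barriers themselves, starting from the geometry's own level. The saddle point comes out with a barrier of 6.3 kcal/mol in electronic energy above the separated molecules at B3LYP-D3(BJ)/def2-SVP in the gas phase. Next in the same order stands a barrier of 8.3 kcal/mol in electronic energy above the separated molecules at B3LYP-D3(BJ)/def2-TZVP//B3LYP-D3(BJ)/def2-SVP in the gas phase. Then comes a barrier of 8.1 kcal/mol in electronic energy above the separated molecules at PBE0-D3(BJ)/def2-TZVP//B3LYP-D3(BJ)/def2-SVP in the gas phase. The last of the four is a barrier of 8.9 kcal/mol in electronic energy above the separated molecules at B3LYP/6-31G(d)//B3LYP-D3(BJ)/def2-SVP in the gas phase.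

Now the product side, in the same order of levels. The step comes out with a reaction energy of -65.9 kcal/mol in electronic energy between the separate, relaxed molecules of the two sides at B3LYP-D3(BJ)/def2-SVP in the gas phase. Next stands a reaction energy of -60.3 kcal/mol in electronic energy between the separate, relaxed molecules of the two sides at B3LYP-D3(BJ)/def2-TZVP//B3LYP-D3(BJ)/def2-SVP in the gas phase. Then comes a reaction energy of -70.3 kcal/mol in electronic energy between the separate, relaxed molecules of the two sides at PBE0-D3(BJ)/def2-TZVP//B3LYP-D3(BJ)/def2-SVP in the gas phase. The last of the four is a reaction energy of -64.9 kcal/mol in electronic energy between the separate, relaxed molecules of the two sides at B3LYP/6-31G(d)//B3LYP-D3(BJ)/def2-SVP in the gas phase.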